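`[CH:1]#[N+:4][NH-:7].C[C:3]#[C:8]C=O`

C1-C3 and N7-C8 are the two bonds to be made in `[CH:1]#[N+:4][NH-:7].C[C:3]#[C:8]C=O>>C[c:3]1[cH:1][n:4][nH:7][c:8]1C=O`, and the drawing has none to break outright. The step drawn here, read from left to right, is a 1,3-dipolar cycloaddition of a nitrile imine to an alkyne.

What are the two molecules? The nitrile imine `[CH:1]#[N+:4][NH-:7]` is a chain of three atoms: C1 bears one hydrogen and is triply bonded to N4, which carries the formal positive charge, and N7 bears one hydrogen and the formal negative charge. The alkyne `C[C:3]#[C:8]C=O` has its triple bond between C3, which bears a methyl group, and C8, which bears a formyl group.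

Which ends meet? C1 bonds to C3, and N7 bonds to C8.

What is new in `C[c:3]1[cH:1][n:4][nH:7][c:8]1C=O`? A five-membered ring of three carbons and two nitrogens, uncharged as drawn, with methyl on C3, formyl on C8 and hydrogen on N7.

On geometries from B3LYP-D3(BJ)/def2-SVP throughout: electronic energies in the gas phase, with barriers from the complex of the two partners.

From B3LYP/def2-SVP to B3LYP-D3(BJ)/def2-SVP this step's barrier goes from 15.1 kcal/mol to 13.2 kcal/mol: by -1.9 kcal/mol. The moves of 121 steps computed alike in its class have the median -1.9 kcal/mol; the middle eight tenths reach from -2.8 kcal/mol to 0.0 kcal/mol: this step lies inside that span. What carries over to a next step computed alike is the barrier at B3LYP/def2-SVP plus the class's median, with an allowance of 1.9 kcal/mol, as an estimate of the barrier at B3LYP-D3(BJ)/def2-SVP: in eight of ten cases or more a counted step stayed within the allowance. The bare distance between this step's two barriers is 1.9 kcal/mol; counting the median in, the sum is 13.2 kcal/mol, the distance 0.0 kcal/mol: within the allowance. This step is itself among the 121 steps counted.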